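`CC(=O)OCc1cc[n:4][c:3]([N:1]=[N+:2]=[N-:7])c1`

Reading the drawing: the azide chain N1, N2, N7 sits on C3, and C3 is bonded directly to the ring nitrogen N4. The ester group hangs off the ring through a methylene, on the carbon across from N4. The reaction as drawn is `CC(=O)OCc1cc[n:4][c:3]([N:1]=[N+:2]=[N-:7])c1>>CC(=O)OCc1cc[n:4]2[c:3](c1)[n:1][n:2][n:7]2`.

The step drawn here, read from left to right, is an azide-tetrazole ring closure.

The new bond is N4-N7, and no bond breaks. The product is a bicycle, a five-membered ring fused to the six-membered one.

From the structures one would expect the lone pair of N4 to attack N7. The forecaster reasoned that the azide would already be held beside N4, so the attack should be easy. It reasoned that the linear chain would have to bend and that the pyridine ring would give up part of its delocalisation. These two costs were expected to set the barrier. For the energy of the step, the forecaster pictured a trade of pyridine and azide against a fused bicycle with a new sigma bond. It expected the polar closed form to draw no help from its surroundings, which would trim the gain. The forecaster thought the ester group would trim it slightly further. The closed form was still expected to lie below the azide form.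

Now for actual energies. The level is ωB97M-V/def2-TZVP//B3LYP-D3(BJ)/def2-SVP in the gas phase and the energies are given in electronic energy, unless something else is named; a barrier is counted from the reactant at its lowest located minimum. For the saddle point, the calculation has a 19.9 kcal/mol barrier in electronic energy above the reactant at its lowest located minimum at ωB97M-V/def2-TZVP//B3LYP-D3(BJ)/def2-SVP in the gas phase. The blind forecast of 23.0 kcal/mol for the barrier in electronic energy above the reactant at its lowest located minimum at ωB97M-V/def2-TZVP//B3LYP-D3(BJ)/def2-SVP in the gas phase was 3.1 kcal/mol too high.

Next I go through the kinds of energy. Zero-point energy comes in with a 19.2 kcal/mol barrier in electronic energy with zero-point energy above the reactant at its lowest located minimum at ωB97M-V/def2-TZVP//B3LYP-D3(BJ)/def2-SVP in the gas phase. Going from electronic energy to electronic energy with zero-point energy at B3LYP-D3(BJ)/def2-SVP in the gas phase moves the barrier, counted from the reactant at its lowest located minimum, by 0.7 kcal/mol, which counts as about the same. Enthalpy is the next kind, with an 18.5 kcal/mol barrier in enthalpy above the reactant at its lowest located minimum at ωB97M-V/def2-TZVP//B3LYP-D3(BJ)/def2-SVP in the gas phase. Going from electronic energy to enthalpy at B3LYP-D3(BJ)/def2-SVP in the gas phase lowers the barrier, counted from the reactant at its lowest located minimum, by 1.3 kcal/mol.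

The free energy of activation is the difference in Gibbs free energy between the transition state and the reactant, the quantity that enters a rate constant.

The harmonic treatment yields a 20.5 kcal/mol barrier in free energy (harmonic, 1 atm) above the reactant at its lowest located minimum at ωB97M-V/def2-TZVP//B3LYP-D3(BJ)/def2-SVP in the gas phase. Going from electronic energy to free energy (harmonic, 1 atm) at B3LYP-D3(BJ)/def2-SVP in the gas phase moves the barrier, counted from the reactant at its lowest located minimum, by 0.6 kcal/mol, which counts as about the same. Treating the low modes after Grimme brings a 20.1 kcal/mol barrier in free energy (low modes after Grimme, 1 atm) above the reactant at its lowest located minimum at ωB97M-V/def2-TZVP//B3LYP-D3(BJ)/def2-SVP in the gas phase. Going from electronic energy to free energy (low modes after Grimme, 1 atm) at B3LYP-D3(BJ)/def2-SVP in the gas phase moves the barrier, counted from the reactant at its lowest located minimum, by 0.2 kcal/mol, which counts as about the same. The standard state is the last switch to note. The harmonic version there reads as a 20.5 kcal/mol barrier in free energy (harmonic, 1 M) above the reactant at its lowest located minimum at ωB97M-V/def2-TZVP//B3LYP-D3(BJ)/def2-SVP in the gas phase. The Grimme version there comes to a 20.1 kcal/mol barrier in free energy (low modes after Grimme, 1 M) above the reactant at its lowest located minimum at ωB97M-V/def2-TZVP//B3LYP-D3(BJ)/def2-SVP in the gas phase.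

Where does the count start? The second zero in the calculation yields a 20.0 kcal/mol barrier in electronic energy above the minimum at the reactant end of the path at ωB97M-V/def2-TZVP//B3LYP-D3(BJ)/def2-SVP in the gas phase.

Last, where the step leads. The path carries a reaction energy of 1.3 kcal/mol in electronic energy between the minima at the two ends of the path at B3LYP-D3(BJ)/def2-SVP in the gas phase. It also carries a reaction energy of -4.3 kcal/mol in electronic energy between the minima at the two ends of the path at ωB97M-V/def2-TZVP//B3LYP-D3(BJ)/def2-SVP in the gas phase. The calculation adds a reaction energy of -4.8 kcal/mol in electronic energy between the separate, relaxed molecules of the two sides at ωB97M-V/def2-TZVP//B3LYP-D3(BJ)/def2-SVP in the gas phase. The blind forecast of -4.0 kcal/mol for the reaction energy in electronic energy between the separate, relaxed molecules of the two sides at ωB97M-V/def2-TZVP//B3LYP-D3(BJ)/def2-SVP in the gas phase was 0.8 kcal/mol too high, which counts as a hit.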